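Start with the drawing and with what sits on the reacting atoms: `Cl[C:5]#[N+:8][O-:1].N#CC[N:6]=[CH2:9]>>N#CC[N:6]1[C:5](Cl)=[N:8][O:1][CH2:9]1`. As drawn, from left to right, this step is a 1,3-dipolar cycloaddition of a nitrile oxide to an imine.

The nitrile oxide `[O-:1][N+:8]#[C:5]Cl` is an unbranched chain of four heavy atoms: a chlorine, then C5, N8 and O1. The chlorine is the only group on C5, and C5 bears no hydrogen. A triple bond joins C5 to N8. N8 carries a formal plus charge and is bonded to C5 and O1. O1 carries a formal minus charge and is bonded to N8 alone. The two ends of this chain that react are therefore C5 and O1, with N8 between them.

The imine `[CH2:9]=[N:6]CC#N` has its double bond between N6 and C9. C9 is a bare methylene end with two hydrogens and no other group. N6 bears a single substituent, a methylene group that holds the cyano group. That cyano group stands unchanged on both sides of the arrow.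

Two bonds form in this step. C5-N6 joins the chlorine-bearing carbon to the imine nitrogen, and O1-C9 joins the oxygen to the methylene end. C5-N8 goes from a triple bond to a double bond as drawn, and N6-C9 drops to a single bond. The formal charges on N8 and O1 are gone from the drawn product. At the saddle point, the reacting atoms C5, N8, O1, C9 and N6 form a ring of five atoms.

The product `N#CC[N:6]1[CH2:9][O:1][N:8]=[C:5]1Cl` has a new five-membered ring. In it, N6 bears the arm with the cyano group, C5 bears the chlorine, and C9 stands between N6 and O1 with its two hydrogens.

Counted from the separated molecules; in this class two molecules meet at the saddle point; all at B3LYP-D3(BJ)/def2-SVP in the gas phase, the geometries and harmonic frequencies too. The energy that vibrations keep at absolute zero, the zero-point energy, differs between starting point and saddle point: that difference is added. 4.8 kcal/mol in electronic energy, 5.9 kcal/mol with zero-point energy: a correction of +1.1 kcal/mol. Four in five of 57 counted reactions of the class show a correction from +0.5 kcal/mol to +1.4 kcal/mol, median +0.8 kcal/mol. For a further reaction of the class: its electronic barrier plus 0.8 kcal/mol, margin 0.6 kcal/mol: enough in at least four of five counted reactions. Here: 5.6 kcal/mol by the sum, 5.9 kcal/mol by the calculation: 0.3 kcal/mol apart, inside the margin.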